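Five atoms make up the ring in which the bonds change at the saddle point of `C/[N+:7]([O-:6])=[CH:4]/C#N.COC[C:8]#[N:9]>>COC[C:8]1=[N:9][C@H:4](C#N)[N:7](C)[O:6]1`: C4, N7 and O6 from the nitrone, C8 and N9 from the reacting cyano group. As drawn, from left to right, this step is a 1,3-dipolar cycloaddition of a nitrone to a cyano group.

What do the drawn structures demand of these atoms? In the nitrone, C4 carries a hydrogen and a cyano group and is double-bonded to N7. N7 carries a positive formal charge, a methyl group and O6, which has a negative formal charge. In the other molecule, C8 carries a methoxymethyl group and is triple-bonded to N9. The carbon end of the nitrone meets the nitrogen of the reacting cyano group, and the oxygen end meets its carbon. Two bonds form, C4-N9 and O6-C8.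

What becomes of the bonds already there? C4-N7 drops to a single bond. N9-C8 is drawn triple on the left and double on the right. In the product, C4 carries its hydrogen, its cyano group, N7 and N9, and the formal charges are gone. The cyano group on C4 is drawn alike on both sides.

On which structures do the energies stand? The saddle point and the minima on both sides were optimised at B3LYP-D3(BJ)/def2-SVP, and every other level named below is a single point on those geometries. How far does the barrier differ from level to level? What does the dispersion term do to it? And what is the reaction energy at each level? Here the level is B3LYP-D3(BJ)/def2-SVP in the gas phase, energies are told in electronic energy and a barrier is measured from the separated molecules, save where something else is named.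

What does the dispersion term do? At B3LYP-D3(BJ)/def2-SVP, in electronic energy, the D3(BJ) dispersion term lowers the barrier, counted from the separated molecules, by 5.8 kcal/mol.

What does M06-2X/6-31G(d) do to this barrier? Set against B3LYP-D3(BJ)/def2-SVP, M06-2X/6-31G(d)//B3LYP-D3(BJ)/def2-SVP moves the barrier, counted from the separated molecules, by 0.4 kcal/mol: the two values count as about the same; both barriers are in electronic energy in the gas phase.

And what does ωB97X-D/def2-TZVP do to it? Set against B3LYP-D3(BJ)/def2-SVP, ωB97X-D/def2-TZVP//B3LYP-D3(BJ)/def2-SVP raises the barrier, counted from the separated molecules, by 6.0 kcal/mol; both barriers are in electronic energy in the gas phase.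

With the shifts told, how high is the barrier itself at each level? The optimised structures carry a barrier that comes to 12.2 kcal/mol in electronic energy above the separated molecules at B3LYP-D3(BJ)/def2-SVP in the gas phase. Next in line stands a barrier that comes to 18.0 kcal/mol in electronic energy above the separated molecules at B3LYP/def2-SVP//B3LYP-D3(BJ)/def2-SVP in the gas phase. Third in line is a barrier that comes to 11.8 kcal/mol in electronic energy above the separated molecules at M06-2X/6-31G(d)//B3LYP-D3(BJ)/def2-SVP in the gas phase. Fourth in line is a barrier that comes to 18.2 kcal/mol in electronic energy above the separated molecules at ωB97X-D/def2-TZVP//B3LYP-D3(BJ)/def2-SVP in the gas phase.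

What remains is the energy of the whole step, from the two reactants to the product, taken in the same order of levels. The step opens this series with a -21.9 kcal/mol reaction energy in electronic energy between the separate, relaxed molecules of the two sides at B3LYP-D3(BJ)/def2-SVP in the gas phase. Next in line stands a -16.6 kcal/mol reaction energy in electronic energy between the separate, relaxed molecules of the two sides at B3LYP/def2-SVP//B3LYP-D3(BJ)/def2-SVP in the gas phase. Third in line is a -29.5 kcal/mol reaction energy in electronic energy between the separate, relaxed molecules of the two sides at M06-2X/6-31G(d)//B3LYP-D3(BJ)/def2-SVP in the gas phase. Fourth in line is a -22.1 kcal/mol reaction energy in electronic energy between the separate, relaxed molecules of the two sides at ωB97X-D/def2-TZVP//B3LYP-D3(BJ)/def2-SVP in the gas phase.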